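In `CC/[CH:5]=[N+:9](/C)[O-:3].O=[N+]([O-])[CH:1]=[CH2:8]>>CC[C@@H:5]1[N:9](C)[O:3][CH2:8][C@H:1]1[N+](=O)[O-]` the bonds to be made are C5-C1, a new bond between two carbon atoms, and O3-C8, a new bond between oxygen and carbon. Nothing is severed as drawn: C5-N9 drops to a single bond, and C1-C8 drops to a single bond. As drawn, from left to right, this step is a 1,3-dipolar cycloaddition of a nitrone to an alkene.

On the left, C5 carries an ethyl group and a hydrogen and is doubly bonded to N9; N9 bears a methyl group and O3, with a formal positive charge on N9 and a formal negative charge on O3. In the partner, C1 bears the nitro group and C8 is the methylene end. C5 and O3 are the two ends of the three-atom unit C5, N9, O3; C1 and C8 are the two ends of the alkene, and each end of one is joined to one end of the other on the right. There the formal charges on N9 and O3 are gone, and C5, N9, O3, C8 and C1 make up a ring of five atoms as drawn, with the ethyl group still on C5, the methyl group still on N9 and the nitro group still on C1. The saddle point on this path is the endo one, and its reacting atoms form a ring of five atoms.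

Two conventions come in here. What follows is electronic energy at B3LYP-D3(BJ)/def2-SVP in the gas phase, with each barrier counted from the complex of the two partners, wherever nothing else is named. The bond orders are of Wiberg's kind, in the IAO basis. From the reactant end, the pairs to watch are C5 with C1 and O3 with C8: at 3% of the stretch of the path in which the bonds change, the electronic energy at B3LYP-D3(BJ)/def2-SVP in the gas phase is 2.4 kcal/mol above the complex of the two partners, with C5-C1 at 2.78 Å (bond order 0.05), O3-C8 at 2.38 Å (0.12).

Where on the path does the transition state lie? The transition state is reached at 52% of the stretch of the path in which the bonds change. How high is it? The calculation gives a barrier that comes to 10.5 kcal/mol above the complex of the two partners, in electronic energy at B3LYP-D3(BJ)/def2-SVP in the gas phase. Beside that stands a barrier that comes to 12.8 kcal/mol above the complex of the two partners, in electronic energy at ωB97M-V/def2-TZVP//B3LYP-D3(BJ)/def2-SVP in the gas phase. And how far, by bond order, have the two forming bonds come at the transition state? The two forming bonds have made 41% of their change in bond order at the transition state, on average: by that measure (under 40% early, over 60% late) it is central; where it lies on the way, in per cent of the stretch, is another measure. Along the path the bonds change in one stage.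

Then look again at C5 with C1 and O3 with C8, the atoms of the two new bonds in the ring: at 98% of the stretch of the path in which the bonds change, the electronic energy at B3LYP-D3(BJ)/def2-SVP in the gas phase is 13.5 kcal/mol below the complex of the two partners, with C5-C1 at 1.70 Å (bond order 0.86), O3-C8 at 1.48 Å (0.92). From the point at 98% of that stretch the energy has 6.5 kcal/mol yet to fall to the minimum at the product end of the path. For the step as drawn, the calculation finds a -20.0 kcal/mol reaction energy between the minima at the two ends of the path, in electronic energy at B3LYP-D3(BJ)/def2-SVP in the gas phase.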